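`[Rh+2:3]<-1<-2<-3<-4(<-[c]5([c]1(C)[c]2([c-]4([c]35C)C)C)C)(<-[n:2]1c2c(ccc1-c1[cH:1]cccc1OC)nc(s2)NC(NCC)=O)[O:6]C(C(C)(C)C)=[O:5]`

You asked what this step costs, and the answer starts with what stays the same on both sides: N2 and O6 remain attached to Rh3, and the methoxy group and the ethyl urea arm on the fused ring system stay where they are. Here is the step: `[Rh+2:3]<-1<-2<-3<-4(<-[c]5([c]1(C)[c]2([c-]4([c]35C)C)C)C)(<-[n:2]1c2c(ccc1-c1[cH:1]cccc1OC)nc(s2)NC(NCC)=O)[O:6]C(C(C)(C)C)=[O:5]>>[Rh+2:3]<-1<-2<-3<-4<-5([c:1]6c(c(OC)ccc6)-c6ccc7nc(NC(=O)NCC)sc7[n:2]61)(<-[O:6]=C(C(C)(C)C)[OH:5])<-[c]1(C)[c]5([c-]4(C)[c]2(C)[c]13C)C`

What happens here is a carbon-hydrogen cleavage at rhodium in which a bound carboxylate takes the hydrogen. As drawn, Rh3-C1 and H1-O5 form, and C1-H1 breaks. Behind coordinates and energies stands the neural network potential OrbMol v2. In the starting complex Rh3 holds pentamethylcyclopentadienyl and pivalate. O5 is the free oxygen of that pivalate, and H1 sits on the aryl ring attached to the ring of N2. At the start C1 is within reach of Rh3, a contact that is not drawn. Once C1 is attached, Rh3, N2, C1 and the two carbons joining them make a five-membered ring.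

A forecaster was given the drawing, the type of step and a note on the start, and no number. It judged the start well prepared, with N2 holding the aryl ring against the metal and O5 left free beside H1, so the climb had only the proton transfer to cover. It reckoned that pivalate, pushed by its electron-donating alkyl group, was a fairly strong base and that the cationic metal made the C1-H1 bond more acidic, both pointing to one concerted six-membered transfer. Against that it weighed the methoxy group pressing on the fused ring as the five-membered ring flattened, and the sulfur side of the fused ring crowding the methylated ring, and it set the barrier above what an unhindered aryl would need. For the end it counted a strong new bond from C1 to Rh3, but also a weakly held acid and strain left in the ring, and it settled on a step roughly level, slightly downhill. At the saddle point it pictured the metal-carbon bond as almost formed and the hydrogen about midway, somewhat nearer carbon.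

Now the calculation. The complex is a cation with one charge, computed without a counterion. OrbMol v2 approximates ωB97M-V/def2-TZVPD, and a small network trained at that level on like steps corrected the electronic energies. Electronic energies contain no zero-point energy, and a hydrogen moves in this step. The zero is the starting minimum, in gas-phase electronic energy. The path passes through a saddle point 7.3 kcal/mol above the start. One initial conformer lies behind the barrier. The barrier starts from the form with one free carboxylate arm, not from the chelate. The guess for the barrier, 9.0 kcal/mol, turned out 1.7 kcal/mol too high. The end lies 7.7 kcal/mol below the start. On the end minus the start the forecaster said -2.0 kcal/mol, which is 5.7 kcal/mol too high.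

Turn now to the atoms, taking the metal and carbon first. Rh3-C1 goes from 2.64 Å through 2.22 Å at the transition state to 2.04 Å. The guess for Rh3-C1 at the transition state, 2.17 Å, came out 0.05 Å too short. Then follow the hydrogen as it leaves carbon and arrives at oxygen. C1-H1 runs from 1.10 Å in the first minimum to 1.34 Å in the transition state. For C1-H1 at the saddle point the guess, 1.34 Å, equals what was computed. H1-O5 goes from 1.31 Å at the transition state to 0.98 Å in the second minimum. At the saddle point the angle C1-H1-O5 comes to 165°. The two atoms that stay on the metal complete the picture. Rh3-O6 is 2.04 Å in the first minimum, 2.10 Å in the transition structure and 2.17 Å in the second minimum. Rh3-N2 passes from 2.11 Å in the first minimum to 2.10 Å in the transition state and to 2.07 Å in the second minimum. Just this one step of the cycle was calculated.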